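Bonds to make and break, by label, in `Clc1ccccc1[C:6](/[CH:1]=[CH:9]\[CH:7]=[CH2:2])=[O:4]>>Clc1ccccc1[C:6]1=[CH:1][CH:9]=[CH:7][CH2:2][O:4]1`.

The step drawn here, read from left to right, is a 6 pi electrocyclic ring closure.

C2-O4 is the one bond to make, and no bond breaks outright. The reactant is an open-chain ketone: the carbonyl carbon C6 is double-bonded to O4 and carries an ortho-chlorophenyl ring and a four-carbon chain. That chain runs C1, C9, C7, C2, with double bonds at C1-C9 and C2-C7 and a single bond at C7-C9. As drawn, C6 and C7 stand cis across C1-C9. C2 is a methylene end with two hydrogens, while C1, C9 and C7 bear one hydrogen each. O4 has C6 as its sole partner in the reactant. The product is a six-membered ring of O4, C2, C7, C9, C1 and C6, with C2 as its one saturated carbon. C6-O4 drops to a single bond, C1-C9 drops to a single bond, and C2-C7 drops to a single bond. C1-C6 rises to a double bond, and C7-C9 rises to a double bond.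

As its zero a barrier has the reactant at its lowest located minimum; one level serves throughout, B3LYP-D3(BJ)/def2-SVP, and the energies are electronic; the structures are the gas-phase ones throughout, and a solvent model is laid on them in single-point calculations.

For this step the calculation gives a barrier of 22.0 kcal/mol in a conductor-like polarizable continuum model of acetonitrile and of 21.3 kcal/mol in the SMD (solvation model based on density) continuum model of acetonitrile, a shift of -0.7 kcal/mol with the change of model.

Among the steps counted for the class, 134 in all, the shifts centre on a median of -0.7 kcal/mol, with eight of ten inside -0.9 kcal/mol to -0.5 kcal/mol; this step, itself counted, lies within that span.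

When a further step of the class is taken up, the class's rule gives that step's barrier in the SMD model of acetonitrile as the one in the conductor-like model of acetonitrile less 0.7 kcal/mol; the margin that goes with the estimate is 0.2 kcal/mol, the span's greatest distance from the median; the margin tells how well the one model's barrier can stand in for the other's, nothing on either model's accuracy.

Put to this step, the rule gives 22.0 kcal/mol less 0.7 kcal/mol, or 21.3 kcal/mol: to the tenth the barrier computed in the SMD model of acetonitrile; the barrier in the conductor-like model of acetonitrile, left as it is, lies 0.7 kcal/mol from the value computed in the SMD model of acetonitrile.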